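The first partner, `Br[C:4]#[N+:2][O-:6]`, is a chain of three reacting atoms, C4, N2 and O6, with a bromine atom on C4 and the formal negative charge on O6. The second, `CC[C:9](C(=O)OC)=[CH2:1]`, is an alkene. Its end C1 is a bare methylene group, while C9 bears both an ethyl group and a methyl ester group.

Which bonds must change? In the product `CC[C@@:9]1(C(=O)OC)[O:6][N:2]=[C:4](Br)[CH2:1]1` C4-C1 forms and O6-C9 forms, so a five-membered ring closes, and C9 becomes a carbon with four different neighbours. C1-C9 drops to a single bond, and C4-N2 is drawn as a double bond inside the ring. At the saddle point the reacting atoms form a ring of five atoms, with the ester carbonyl group s-cis to the reacting C1-C9 double bond.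

How high would the climb be, judged from the structures alone? The forecaster reasoned that the bromine atom pulls electron density from the three-atom unit and that this would keep the climb down. It reasoned that the ester group, conjugated with the double bond, could stabilise charge developing at C9. The forecaster thought that the two substituents on C9 and the loss of that conjugation would add some cost compared with a plain terminal alkene.

For the reaction energy, the forecaster argued that pi bonds are traded for two sigma bonds in a relaxed ring, which should release much energy. It expected the quaternary centre and the lost conjugation to take back only a trifle.

Now the numbers need a convention: what follows is electronic energy at ωB97M-V/def2-TZVP on geometries from B3LYP-D3(BJ)/def2-SVP in the gas phase wherever nothing else is named, with each barrier counted from the separated molecules. The saddle point then stands as a 7.4 kcal/mol barrier in electronic energy above the separated molecules at ωB97M-V/def2-TZVP//B3LYP-D3(BJ)/def2-SVP in the gas phase. On this height, the blind forecast of 12.5 kcal/mol for the barrier in electronic energy above the separated molecules at ωB97M-V/def2-TZVP//B3LYP-D3(BJ)/def2-SVP in the gas phase lies 5.1 kcal/mol over the calculated value.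

For the two sides of the step the calculation finds a reaction energy in electronic energy between the separate, relaxed molecules of the two sides at ωB97M-V/def2-TZVP//B3LYP-D3(BJ)/def2-SVP in the gas phase that comes to -57.3 kcal/mol. The blind forecast of -46.0 kcal/mol for the reaction energy in electronic energy between the separate, relaxed molecules of the two sides at ωB97M-V/def2-TZVP//B3LYP-D3(BJ)/def2-SVP in the gas phase lies 11.3 kcal/mol over the calculated value.

What does the same saddle point become in other kinds of energy? With the vibrations at rest included, going from electronic energy to electronic energy with zero-point energy at B3LYP-D3(BJ)/def2-SVP in the gas phase moves the barrier, counted from the separated molecules, by 0.6 kcal/mol, which counts as about the same.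

The enthalpy of activation is the difference in heat content between the saddle point and the starting molecules, thermal energy of motion included. Here going from electronic energy to enthalpy at B3LYP-D3(BJ)/def2-SVP in the gas phase moves the barrier, counted from the separated molecules, by 0.1 kcal/mol, which counts as about the same.

Free energy is the next kind. In the harmonic treatment, going from electronic energy to free energy (harmonic, 1 atm) at B3LYP-D3(BJ)/def2-SVP in the gas phase raises the barrier, counted from the separated molecules, by 12.7 kcal/mol. The result is a 20.1 kcal/mol barrier in free energy (harmonic, 1 atm) above the separated molecules at ωB97M-V/def2-TZVP//B3LYP-D3(BJ)/def2-SVP in the gas phase.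

How are the low modes handled? Treated after Grimme, they leave a 20.2 kcal/mol barrier in free energy (low modes after Grimme, 1 atm) above the separated molecules at ωB97M-V/def2-TZVP//B3LYP-D3(BJ)/def2-SVP in the gas phase.

Which standard state is meant? With the other one, the same saddle point is quoted as an 18.3 kcal/mol barrier in free energy (low modes after Grimme, 1 M) above the separated molecules at ωB97M-V/def2-TZVP//B3LYP-D3(BJ)/def2-SVP in the gas phase.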